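Start with what the forecaster could see, and what it could not. It had the structures, the bonds that change, the level and the medium. It had no number of the calculation. Stand in the same place now and look at the reaction as drawn: `c1cccc(C2=C(N3C(C[C@@H]3C2)=O)[C@@:2]([NH+:11]2CCCC2)([O-:5])OCC(F)(F)F)c1.[O:10]=[c:8]1[nH:4]cccc1>>O([C@:2](C1N2C(=O)C[C@@H]2CC=1c1ccccc1)([N:11]1CCCC1)[OH:5])CC(F)(F)F.c1cc[c:8]([OH:10])[n:4]c1`.

As drawn, the step is a proton relay through 2-pyridone that turns a zwitterionic tetrahedral adduct into the neutral one.

What can you read off the drawing? In the substrate, C2 carries O5 with its negative charge, the trifluoroethoxy group and N11. N11 carries H11 and the positive charge. In the pyridone, H4 is bonded to N4, and O10 is double-bonded to C8. Two bonds form, O5-H4 and H11-O10. Two bonds break, N11-H11 and N4-H4. In the products, the former H4 is bonded to O5 and the former H11 to O10.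

What height would you give the barrier from this alone? The forecaster reasoned that the charge-separated reactant would be poorly stabilised in the gas phase. It expected neutralising that reactant to release a lot of energy. The forecaster pictured a compact cyclic arrangement of the two partners. It thought O5 a strong base, even if the trifluoroethoxy group and the neighbouring ammonium centre would temper it somewhat. The forecaster concluded that the barrier would be mostly the cost of pressing the partners together and of beginning to shift the electrons of the ring.

And the lengths around H4? The forecaster reasoned that the alkoxide O5 would be the strongest driving partner. It expected H4 to lie somewhat past the midpoint at the transition state, with the bond to O5 shorter than the stretched bond to N4.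

Now you can open the calculation. A neural network potential named OrbMol v2 yielded both geometries and energies. The scale is gas-phase electronic energy, from the starting minimum; at the start of the path the molecules form one complex.

How high is the climb? This step needs a barrier of 6.1 kcal/mol. The blind forecast of 3.0 kcal/mol for the barrier came out 3.1 kcal/mol too low. The step comes with a -1.6 kcal/mol reaction energy from the first minimum to the last, the products staying together as one complex. At this level, and from complex to complex, that is a smaller release of energy than the forecaster expected. Just one starting arrangement and conformer of the partners was followed.

Turn to H11, the proton on N11 in the substrate. You begin with an N11-H11 distance of 1.04 Å at the path's reactant end, and then comes N11-H11 at 1.17 Å in the transition structure. On the side of O10 you have H11-O10 measuring 1.00 Å at the path's end, and beside it H11-O10 at 1.34 Å at the transition state.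

Wiberg bond orders are those of GFN2-xTB. What bonding do these atoms show at the transition state? You read a bond order of 0.58 for N11-H11 at the saddle and a bond order of 0.31 for H11-O10. The carbon-oxygen bonds on the two oxygens come to a bond order of 1.11 for O5-C2 and a bond order of 1.34 for O10-C8.

Now H4. Its two bonds have a bond order of 0.36 for N4-H4 and a bond order of 0.51 for O5-H4. What about the distances? On the side of N4 you begin with an N4-H4 distance of 1.04 Å at the reactant end of the path, and then comes N4-H4 at 1.35 Å at the transition state. The forecast of 1.30 Å for N4-H4 was 0.05 Å too short. For O5 you have O5-H4 measuring 0.99 Å in the path's last minimum, and beside it O5-H4 at 1.16 Å at the transition state. The forecast of 1.17 Å for O5-H4 lay 0.01 Å too long. The potential approximates ωB97M-V in def2-TZVPD. To agree with DFT on similar steps, the energy of the saddle point was lowered by three tenths of a kcal/mol. Zero-point energy is left out of the electronic energies, while a hydrogen moves in this step.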